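In `C=[C:4]=[O:1].C[Si](C)(C)[CH:7]=[C:5]=O>>C=[C:4]1[O:1][C:5](=O)[C@@H:7]1[Si](C)(C)C`, the bonds to be made are C7-C4 and C5-O1, while C7-C5 and C4-O1 each drop to a single bond and no bond breaks outright. The step drawn here, read from left to right, is a [2+2] cycloaddition of two ketenes to a 4-alkylidene beta-lactone (the diketene type).

The partner on the left, `C=[C:4]=[O:1]`, is the unsubstituted ketene: its central carbon C4 is doubly bonded to O1 on one side and to a terminal methylene group on the other. The partner on the right, `C[Si](C)(C)[CH:7]=[C:5]=O`, is a silyl-substituted ketene. Its central carbon C5 is doubly bonded to an unlabelled oxygen and to C7, and C7 bears one hydrogen and a trimethylsilyl group, attached through silicon, with three methyl groups on that silicon. The unsubstituted ketene supplies C4 and O1 to the reacting centre, and the silyl-substituted ketene supplies C7 and C5. The new C7-C4 bond joins the substituted end of one partner to the central carbon of the other. The new C5-O1 bond joins the central carbon of the silyl-substituted partner to the oxygen of the unsubstituted one. The methylene group on C4 and the unlabelled oxygen on C5 stay doubly bonded in the drawing. The product, `C=[C:4]1[O:1][C:5](=O)[C@@H:7]1[Si](C)(C)C`, has a new four-membered ring of C4, O1, C5 and C7. In this ring, C4 bears the exocyclic methylene group, O1 links C4 and C5, C5 bears the carbonyl oxygen, and C7 is a stereocentre bearing the hydrogen and the trimethylsilyl group, with one configuration drawn.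

The geometries come from B3LYP-D3(BJ)/def2-SVP; the barriers, electronic energies in the gas phase, count from the separated molecules. 23.8 kcal/mol at B3LYP-D3(BJ)/def2-SVP, 25.9 kcal/mol at B3LYP-D3(BJ)/def2-TZVP: this step's barrier moves by +2.1 kcal/mol between the two. The class's own record, 266 steps computed alike: a median move of +2.5 kcal/mol, eight of ten from +1.2 kcal/mol to +3.4 kcal/mol: this step lies inside that span. The barrier at B3LYP-D3(BJ)/def2-SVP with the class's median added came within 1.3 kcal/mol of the barrier at B3LYP-D3(BJ)/def2-TZVP in eight of ten or more of these steps: allow for as much on a next step of the class. For this step too the sum came within the allowance: 26.3 kcal/mol, 0.4 kcal/mol from its barrier at B3LYP-D3(BJ)/def2-TZVP.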